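Which groups sit on or next to the reacting atoms in `C[Se@@:6](=[O:8])[CH2:9]/[CH:3]=[CH:4]/C1CC1>>C[Se:6][O:8][C@H:4](C1CC1)[CH:3]=[CH2:9]`?

The step drawn here, read from left to right, is a [2,3]-sigmatropic rearrangement of an allylic sulfoxide or selenoxide (the Mislow-Evans type).

The reactant is `C[Se@@:6](=[O:8])[CH2:9]/[CH:3]=[CH:4]/C1CC1`. Se6 carries a methyl group, the oxygen O8 and the methylene carbon C9, and it is drawn as a stereocentre. C9 is bonded to C3, and C3 is joined by a trans double bond to C4. C3 and C4 each bear one hydrogen, and C4 also bears a cyclopropyl group. The cyclopropyl group stands next to the reacting atoms, and none of its bonds changes. Both structures are drawn as neutral molecules, with no formal charges.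

Which bonds change between the labelled atoms? One bond forms and one breaks. C4-O8 forms, linking the oxygen to the carbon that bears the cyclopropyl group. C9-Se6 breaks, which parts the methylene carbon from selenium.

What becomes of the bonds that stay? C3-C9 rises to a double bond. C4-C3 drops to a single bond. Se6-O8, drawn double in the reactant, drops to a single bond.

Which atoms take part in the ring at the saddle point? Se6, O8, C4, C3 and C9 are the reacting atoms, and at the saddle point they form a ring of five atoms.

What is new in the product, `[CH2:9]=[CH:3][C@H:4]([O:8][Se:6]C)C1CC1`? The double bond now ends in a methylene group at C9. C4 is a drawn stereocentre that bears O8, and Se6 keeps its methyl group and O8.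

Gas phase, electronic energies, barriers from the reactant at its lowest located minimum; the geometries come from B3LYP-D3(BJ)/def2-SVP. +2.3 kcal/mol: by so much this step's barrier moves from B3LYP-D3(BJ)/def2-SVP, 9.0 kcal/mol, to B3LYP-D3(BJ)/def2-TZVP, 11.3 kcal/mol. The class's own record, 99 steps computed alike: a median move of +5.9 kcal/mol, eight of ten from +2.4 kcal/mol to +7.2 kcal/mol: this step lies under the lower end of that span. The barrier at B3LYP-D3(BJ)/def2-SVP with the class's median added came within 3.5 kcal/mol of the barrier at B3LYP-D3(BJ)/def2-TZVP in eight of ten or more of these steps: allow for as much on a next step of the class. For this step the sum is 14.9 kcal/mol and the barrier at B3LYP-D3(BJ)/def2-TZVP 11.3 kcal/mol: 3.6 kcal/mol apart, outside the allowance; without the median added the miss is 2.3 kcal/mol; this step is one of the 99 steps counted.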